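`[CH:5]#[N+:3][S-:2].C[C:1](C)=[CH:8]c1ncco1>>C[C:1]1(C)[CH:5]=[N:3][S:2][C@@H:8]1c1ncco1`

`FC(F)[C:5]#[N+:3][S-:2].C[C:1](C)=[CH:8]c1ncco1>>C[C:1]1(C)[C:5](C(F)F)=[N:3][S:2][C@@H:8]1c1ncco1`

One class holds both reactions shown: taken from left to right as drawn, either one is a 1,3-dipolar cycloaddition of a nitrile sulfide to an alkene.

In the hydrogen member, drawn first, and in the difluoromethyl member, drawn second, the alkene on the left-hand side is the same molecule: C1 carries two methyl groups and is double-bonded to C8, and C8 carries one hydrogen atom and a five-membered ring of three carbons, one nitrogen and one oxygen. Its partner on the left-hand side is a nitrile sulfide, the chain of C5, N3 and S2, with a triple bond between C5 and N3, a formal positive charge on N3 and a formal negative charge on S2. The right-hand side of each reaction is one molecule, holding a new five-membered ring that runs through C1, C5, N3, S2 and C8. Two bonds are new there: C5-C1 and S2-C8. No bond is gone outright: C1-C8 drops to a single bond, and C5-N3, triple on the left-hand side, is double on the right-hand side. The formal charges on N3 and S2 are absent from the right-hand side. The one group that is changed is the substituent on C5: a hydrogen atom in the hydrogen member, a difluoromethyl group in the difluoromethyl member. On the left-hand side this group sits directly on C5, an atom whose bonds change. On the right-hand side it stands on the same atom, now a ring carbon bonded to C1 and double-bonded to N3.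

The four reaction energies are computed at B3LYP-D3(BJ)/def2-SVP for the gas phase; a reaction energy is, for both members, the difference between the separate, relaxed molecules of the two sides, left-hand side subtracted from right-hand side; reaction energies are ranked with their signs, the more negative being the lower, and not ranked at 1.0 kcal/mol or less apart; the structures of reactants and products were optimised once, at B3LYP-D3(BJ)/def2-SVP, and their harmonic frequencies come from that level too; free energy is meant at 298.15 K, with each molecule as an ideal gas at 1 atm; both reactions join two molecules into one; the entropy lost with the free motion of two molecules enters only the free energy, with a plus sign.

In electronic energy, -38.7 kcal/mol is computed as the reaction energy of the hydrogen member, -46.5 kcal/mol as that of the difluoromethyl member; the difference comes to 7.8 kcal/mol, and the lower value belongs to the difluoromethyl member.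

Taken in free energy, the reaction energy is -21.8 kcal/mol in the hydrogen member's case and -27.3 kcal/mol in the difluoromethyl member's; the difference comes to 5.5 kcal/mol, and the lower value belongs to the difluoromethyl member.

Subtracting the hydrogen member's reaction energy from the difluoromethyl member's gives the energy of a formal exchange: the difluoromethyl member's reaction forwards, the hydrogen member's backwards.

As the kind of energy changes, the hydrogen member's reaction energy shifts by +16.9 kcal/mol, the difluoromethyl member's by +19.2 kcal/mol; with its sign, the difference is -7.8 kcal/mol before and -5.5 kcal/mol after the change, 2.3 kcal/mol apart.

From 621 reactions of this class 1,131 pairs were formed and counted: signs aside, the median is 17.4 kcal/mol for a reaction energy's shift and 0.7 kcal/mol for a difference's change, and 1.4 kcal/mol bounds the change in eight pairs out of ten; for the 879 pairs that can be ranked in electronic energy, the ranking in free energy is the same in 802, reversed in none and too close to call in 77; this pair was itself counted.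

Given a further pair from this class, the difference in free energy can be put equal to the one in electronic energy, a rule that is off by 1.4 kcal/mol or less eight times out of ten; the ranking is kept in 802 of 879 ranked pairs; one reaction energy alone shifts by 17.4 kcal/mol in the median, at least double the 0.7 kcal/mol of a difference; the counts compare one setting with the other and give no verdict on the harmonic treatment.

For this pair the rule is off by 2.3 kcal/mol, a miss outside the 1.4 kcal/mol that covers eight pairs in ten; the ranking is the same both times: the difluoromethyl member lies lower in electronic energy and in free energy.

How often such an estimate holds was counted on some computed cases of the class; for further cases it may hold less often.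

On the same geometries the more reliable ωB97M-V/def2-TZVP gives electronic reaction energies of -48.2 kcal/mol for the hydrogen member and -56.3 kcal/mol for the difluoromethyl member.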